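`c1c([c:1]c(OC[CH:3]=[CH2:6])c(C)c1)Cc1nc2c(c([nH]1)=O)c(nn2-c1c(Cl)cc(Cl)cc1Cl)CC`

Bonds to sort out in this step are C6-C1 and C6-C3, on this drawing: `c1c([c:1]c(OC[CH:3]=[CH2:6])c(C)c1)Cc1nc2c(c([nH]1)=O)c(nn2-c1c(Cl)cc(Cl)cc1Cl)CC>>c12c(nc(Cc3ccc(c4[c:1]3[CH2:6][CH:3]CO4)C)[nH]c1=O)n(-c1c(cc(Cl)cc1Cl)Cl)nc2CC`. C6-C1 is the one new bond, and nothing drawn breaks. C6-C3, the double bond of the allyl group, turns into a single bond. In kind, the step is a six-membered ring closure by an aryl radical on an allyl group.

Now the neighbours. C1 is the ring carbon with the open valence, and it carries no hydrogen. On one side it has the ring carbon bearing the allyl oxygen, on the other the ring carbon bearing the methylene that links the arene to the fused heterocycle. The methyl group sits next to the oxygen-bearing carbon. C6 is the terminal methylene of the allyl group; C3 is its inner carbon, joined through a methylene to the oxygen. The new ring in the product has six members: the oxygen, two aryl carbons and the three carbons of the former allyl group. In the product C3 carries one hydrogen and the unpaired electron.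

Open questions: how close are C6 and C1 in the transition structure? How much has C6-C3 stretched there, set beside the two sides? What is the barrier, and where does the step land?

The transition state has a C6-C1 length of 2.31 Å in the transition structure and a C6-C3 distance of 1.34 Å at the saddle. The reactant has C6-C3 at 1.32 Å at the path's start. The product has C6-C3 measuring 1.48 Å at the path's end and a C6-C1 distance of 1.51 Å at the path's product end.

For the energy of this step, the scale is gas-phase free energy (298 K and 1 atm, Grimme's treatment of low modes), from the path's first minimum. Both geometries and energies come from OrbMol v2 (a neural network potential). This step has a barrier of 5.7 kcal/mol. Overall it comes with a -39.3 kcal/mol reaction energy between the path's two minima. The barrier is that of one starting conformer. The potential imitates ωB97M-V with def2-TZVPD.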